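Let us put `C=[C:4](NN)[O:2][CH2:6][NH:8]C` on the board and read it atom by atom. C4 is one end of a terminal carbon-carbon double bond; it carries a hydrazino group and the oxygen O2. O2 is linked to the methylene carbon C6, and C6 is linked to N8, an amine nitrogen that bears a methyl group and a hydrogen. So O2, C6 and N8 make a short chain hanging from C4.

The products are `[O:2]=[CH2:6]` and `C=[C:4](NN)[NH:8]C`. In them N8 sits on C4, in the place that O2 held, and the methylene carbon has left with the oxygen. We can write the bond changes directly. N8-C4 forms. C4-O2 breaks. C6-N8 breaks. C6-O2 rises to a double bond. At the saddle point the reacting atoms C4, O2, C6 and N8 form a ring of four atoms.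

Now the questions. How high is the barrier for this exchange? What does each level give for it, and for the energy between the two ends of the path? By how much does the barrier differ from one level to the other?

We fix the convention for all that comes next: the level is B3LYP-D3(BJ)/def2-SVP in the gas phase and the energies are given in electronic energy, unless something else is named; a barrier is counted from the minimum at the reactant end of the path.

For the barrier, with the saddle point and the minima on both sides kept as optimised at B3LYP-D3(BJ)/def2-SVP, the barrier in electronic energy above the minimum at the reactant end of the path in the gas phase comes to 58.3 kcal/mol at B3LYP-D3(BJ)/def2-SVP, 59.4 kcal/mol at B3LYP/def2-SVP and 56.9 kcal/mol at ωB97M-V/def2-TZVP.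

We turn to the reaction energies, level by level. The geometry's own level yields a reaction energy in electronic energy between the minima at the two ends of the path at B3LYP-D3(BJ)/def2-SVP in the gas phase that comes to 7.8 kcal/mol. Next on the board we write a reaction energy in electronic energy between the minima at the two ends of the path at B3LYP/def2-SVP//B3LYP-D3(BJ)/def2-SVP in the gas phase that comes to 8.2 kcal/mol. The third entry is a reaction energy in electronic energy between the minima at the two ends of the path at ωB97M-V/def2-TZVP//B3LYP-D3(BJ)/def2-SVP in the gas phase that comes to 9.2 kcal/mol.

That leaves the shifts of the barrier against the geometry's own level. In electronic energy in the gas phase, the change from B3LYP-D3(BJ)/def2-SVP to B3LYP/def2-SVP//B3LYP-D3(BJ)/def2-SVP raises the barrier, counted from the minimum at the reactant end of the path, by 1.1 kcal/mol. In electronic energy in the gas phase, the change from B3LYP-D3(BJ)/def2-SVP to ωB97M-V/def2-TZVP//B3LYP-D3(BJ)/def2-SVP lowers the barrier, counted from the minimum at the reactant end of the path, by 1.5 kcal/mol.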